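Here is the step: `C(Oc1[c:5]([cH:6][c:8]([cH:3][c:10]1[O:2][C:9](C)(C)[CH:4]=[CH2:12])C(C)(C)C)C(C)(C)C)COCCOc1c(O)cc(cc1C(C)(C)C)C(C)(C)C>>C([C:8]1[C@@H:3]([CH2:12][CH:4]=[C:9](C)C)[C:10](C(OCCOCCOc2c(C(C)(C)C)cc(cc2O)C(C)(C)C)=[C:5](C(C)(C)C)[CH:6]=1)=[O:2])(C)(C)C`. How high is its barrier, and how long are C12-C3 and C9-O2 in the transition structure?

On seeing the structures, the forecaster reasoned that the ring should be dearomatized in the product, so the step should gain little driving force. What happens here is a Claisen shift of an allyl aryl ether.

Let us read the drawing together before going on. In the reactant, O2 links the ring carbon C10 to C9, and C9 bears two methyl groups and the vinyl group. C3 is a ring carbon next to C10, and it carries one hydrogen. Between reactant and product, C12-C3 forms and C9-O2 breaks. In the product, O2-C10 is a carbonyl double bond, C4-C9 is a double bond and C12-C4 is a single bond.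

Now back to the forecaster and the height of the step. The forecaster expected a considerably weakened carbon-oxygen bond at the tertiary allylic centre. It reasoned that the two methyl groups would stabilize positive charge and radical character at C9 in the transition state. It expected the more substituted new alkene to help as well. It judged that these factors should lower the barrier. The forecaster reasoned that the new bond at C3 would pay only a small penalty, since C12 should arrive as an unhindered methylene.

The same reasoning should also give the two lengths. The forecaster pictured C9-O2 as stretched at the transition state. It expected C12-C3 to be similar or slightly longer. It reasoned that the tert-butyl group on C8 should keep C12 somewhat further from C3.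

Now let us turn to the calculation. Geometries and energies were computed with a neural network potential, OrbMol v2. The zero is the minimum at the start of the path, in gas-phase electronic energy. For this step the computation shows a barrier that comes to 31.8 kcal/mol. The blind forecast of 30.0 kcal/mol for the barrier lies 1.8 kcal/mol under the calculated value. The path began from a single initial conformer.

Next comes the saddle point itself, and we need a measure for the bonds there. Wiberg bond orders come from GFN2-xTB. Around C3, the ring shows a bond order of 1.20 for C10-C3 in the transition state and a bond order of 1.27 for C3-C8. The ring carbon C6 has a bond order of 1.53 for C8-C6 and a bond order of 1.29 for C6-C5. On the oxygen, the same picture holds a bond order of 1.39 for O2-C10. The chain carbons carry a bond order of 1.41 for C4-C9 and a bond order of 1.49 for C12-C4.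

Now take the bond that breaks. The saddle point has a bond order of 0.24 for C9-O2. The reactant has C9-O2 at 1.47 Å in the path's first minimum, and the saddle point has C9-O2 of length 2.17 Å in the transition structure. The forecast of 2.40 Å for C9-O2 is 0.23 Å longer than the calculated value.

That leaves the bond that forms. The saddle point has a bond order of 0.32 for C12-C3. The product has C12-C3 measuring 1.57 Å at the product end of the path, and the saddle point has C12-C3 at 2.20 Å in the transition structure. The guess of 2.45 Å for C12-C3 is 0.25 Å longer than the calculated value. The potential imitates ωB97M-V in def2-TZVPD. To match DFT on similar steps, the energy of the saddle point was lowered by three tenths of a kcal/mol. A hydrogen bond that is not drawn joins a hydroxyl hydrogen to O2 at all three points.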